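`[N-:8]=[N+:2]=[O:5].Brc1ccc(C[C:6]#[CH:9])cc1`

On the alkyne, C6 carries a methylene group that links it to a benzene ring with a bromine para to that link, and C9, the terminal carbon of the triple bond, carries a hydrogen. The other molecule is a chain of three atoms with no carbon in it: O5 at one end, N2 in the middle with a formal positive charge, and N8 at the other end with a formal negative charge. The step as drawn is `[N-:8]=[N+:2]=[O:5].Brc1ccc(C[C:6]#[CH:9])cc1>>Brc1ccc(C[c:6]2[n:8][n:2][o:5][cH:9]2)cc1`. The step drawn here, read from left to right, is a 1,3-dipolar cycloaddition of nitrous oxide to an alkyne.

The two ends of the three-atom chain go onto the two carbons of the triple bond. O5 joins C9, the carbon bearing the hydrogen, and O5-C9 is a new bond on the product side. N8 joins C6, the carbon bearing the methylene group, and N8-C6 is the second new bond. The product is a single molecule: a five-membered ring of C6, N8, N2, O5 and C9, with the bromobenzyl group on C6. O5-N2, double on the left, drops to a single bond. C9-C6, a triple bond in the alkyne, is a ring bond on the right. The formal charges on N2 and N8 are gone in the product, and no bond breaks as drawn.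

A reaction energy here is the product side's energy less the reactant side's, taken between the separate, relaxed molecules of the two sides; in this class two molecules become one; the geometries, the harmonic frequencies and the energies all come from one level, B3LYP-D3(BJ)/def2-SVP in the gas phase. For this step the calculation gives a reaction energy of -45.1 kcal/mol in electronic energy and of -41.3 kcal/mol with zero-point energy: its correction is +3.8 kcal/mol. Zero-point energy is what vibrations hold even at absolute zero; one molecule made from two has more vibrations than the two had together. Over 22,029 computed steps of every class in which two molecules become one (up to 28 non-hydrogen atoms), around a median of +4.5 kcal/mol, four in five of the corrections lie from +3.4 kcal/mol to +5.6 kcal/mol; for a step whose class is not counted, that gives: electronic reaction energy plus 4.5 kcal/mol, margin 1.1 kcal/mol. That margin comes from the classes counted, most of them cycloadditions, and holds less often outside them. For the 56 steps counted in this class alone the correction has a median of +3.5 kcal/mol and spans +3.2 kcal/mol to +3.9 kcal/mol in four cases of five; this step's own correction lies inside that range. To estimate the reaction energy with zero-point energy of a further step of this class, add 3.5 kcal/mol to its electronic reaction energy and allow 0.4 kcal/mol, as far as that range reaches from the median; it is the correction's spread that the margin measures: how accurate the reaction energy is at this level is another matter. The coarser rule, worked on this step, gives -40.6 kcal/mol where the calculation has -41.3 kcal/mol: 0.7 kcal/mol apart, inside the coarser rule's margin of 1.1 kcal/mol. The class's rule, worked likewise: -45.1 kcal/mol plus 3.5 kcal/mol gives -41.6 kcal/mol, 0.3 kcal/mol from the computed -41.3 kcal/mol, inside the class's margin of 0.4 kcal/mol; here the class's rule comes nearer.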